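Start with what the drawing shows. The starting material `C[C@H:2]1[O:3][C@H:4]1CO` is a three-membered ring made of C2, O3 and C4. C2 carries a methyl group and the hydrogen H2; C4 carries a hydroxymethyl group and a hydrogen of its own. With labels on the reacting atoms the step reads `C[C@H:2]1[O:3][C@H:4]1CO>>C[C-:2]=[O+:3][CH2:4]CO`. Three things must happen as drawn. The ring bond C2-C4 breaks. The bond C2-H2 breaks, and H2 ends up on the neighbouring carbon, where C4-H2 forms. Oxygen stays attached to both carbons throughout, so the product `C[C-:2]=[O+:3][CH2:4]CO` is an open chain. In it C2 keeps only its methyl group and O3, and it is drawn with a negative formal charge next to a positively charged oxygen. The three reacting atoms C2, C4 and H2 make up a small triangle at the saddle point.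

Somebody who sees only these drawings was asked for the barrier, for two distances and for the position of the transition state. The forecaster read the product as a divalent carbon bearing an alkoxy group and a methyl group, and so read the step as a carbene insertion, into a bond between carbon and hydrogen, run backwards. Such insertions were expected to cost next to nothing in their own direction, a mistaken premise, since that holds for very reactive carbenes but not for one stabilised by an alkoxy group. The forecaster therefore reasoned that the climb here would be set by the energy cost of making the product, with the transition state only slightly above it. From that steep climb the forecaster expected a late transition state, looking like the opened product with the hydrogen already largely handed over. The ring carbon-carbon bond was expected to be essentially gone and strongly stretched. The new bond from carbon to the migrating hydrogen was expected to be somewhat stretched relative to a normal one but clearly bonding. The hydroxymethyl group was expected to be a spectator.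

Now the calculation, done at B3LYP-D3(BJ)/def2-SVP in the gas phase. The geometry comes before the energy. At this level the ring starts with C2-C4 at 1.47 Å at the reactant end of the path and C2-H2 at 1.10 Å. The saddle point shows C4-H2 at 1.26 Å and C2-H2 at 1.40 Å and C2-C4 at 1.86 Å at the transition state. How much bonding is left across the triangle? By bond order, the Wiberg bond order (IAO basis) of C4-H2 at the transition state, 0.51, is larger than that of C2-H2, 0.38, and the ring bond appears as C2-C4 with a Wiberg bond order (IAO basis) of 0.46 at the transition state. On the two bonds to the moving hydrogen, at the transition state C2-H2 and C4-H2 are about equally far along. The overall measure is a mean progress of 56% over the three forming and breaking bonds (by Wiberg bond order) at the transition state. The vibration that carries the molecule over the top has a single imaginary frequency of 888i cm-1; in it C2-H2 makes up 60% of the motion in the imaginary mode, and C2-C4 makes up 2% of the motion in the imaginary mode. As for the course of the whole event, the path runs in one stage.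

Then the energies. This level gives a barrier of 79.0 kcal/mol in electronic energy above the minimum at the reactant end of the path, and the product end comes with a reaction energy of 36.6 kcal/mol in electronic energy. At this level, then, the transition state lies further above the product than the forecaster expected.

That leaves the four guesses, taken one at a time. On the energy: the forecast of 68.0 kcal/mol for the barrier in electronic energy came out 11.0 kcal/mol too low. On where the saddle point lies along the path: the blind forecast that the transition state would be late does not hold: this is a central transition state. On the new bond to hydrogen: the blind forecast of 1.35 Å for C4-H2 at the transition state came out 0.09 Å too long, which counts as a hit. On the opening ring bond: the forecast of 2.15 Å for C2-C4 came out 0.29 Å too long.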